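`O[CH2:1][CH2:9][CH2:6][CH:3]=[O:2]`

Bond bookkeeping for this fragmentation: C1-H3 forms; C3-H3 breaks, C1-C9 breaks, C6-C3 breaks. That is one new bond against three broken ones. The starting material is `O[CH2:1][CH2:9][CH2:6][CH:3]=[O:2]`, an open chain with the aldehyde group at C3 and the hydroxyl-bearing methylene C1 at the other end. H3 is the aldehyde hydrogen, and it has to travel from C3 to C1. C1 then leaves as methanol, `O[CH3:1]`. C3 and O2, stripped of both H3 and C6, leave as carbon monoxide, `[O+:2]#[C-:3]`, with C3-O2 rising to a triple bond. The two middle carbons are cut off on both sides, and C9-C6 rises to a double bond, which makes ethene, `[CH2:6]=[CH2:9]`. One molecule goes to three in the same step.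

At the saddle point, five of the six named atoms form a ring: C1, C9, C6, C3 and H3. O2 hangs outside that ring on C3.

The saddle point and the minima on both sides were optimised at B3LYP-D3(BJ)/def2-SVP; every other level below is a single point on those geometries. Questions to keep open while reading on: how high is the barrier at the geometry's own level? What does each of the other levels give for it? What is the reaction energy at each level?

Convention for these notes: energies are given in electronic energy at B3LYP-D3(BJ)/def2-SVP in the gas phase, unless something else is named, and a barrier is counted from the minimum at the reactant end of the path.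

Barriers, one level after another: the barrier in electronic energy above the minimum at the reactant end of the path in the gas phase, always with the saddle point and the minima on both sides as optimised at B3LYP-D3(BJ)/def2-SVP, comes to 88.5 kcal/mol at B3LYP-D3(BJ)/def2-SVP, 88.5 kcal/mol at B3LYP/def2-SVP, 96.1 kcal/mol at M06-2X/def2-TZVP and 96.9 kcal/mol at ωB97M-V/def2-TZVP.

Now the reaction energies. The geometry's own level gives a reaction energy in electronic energy between the minima at the two ends of the path at B3LYP-D3(BJ)/def2-SVP in the gas phase that comes to 27.2 kcal/mol. Next in the list comes a reaction energy in electronic energy between the minima at the two ends of the path at B3LYP/def2-SVP//B3LYP-D3(BJ)/def2-SVP in the gas phase that comes to 24.8 kcal/mol. Then there is a reaction energy in electronic energy between the minima at the two ends of the path at M06-2X/def2-TZVP//B3LYP-D3(BJ)/def2-SVP in the gas phase that comes to 24.0 kcal/mol. The remaining single point yields a reaction energy in electronic energy between the minima at the two ends of the path at ωB97M-V/def2-TZVP//B3LYP-D3(BJ)/def2-SVP in the gas phase that comes to 23.0 kcal/mol.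

Finally the shifts of the barrier against the geometry's own level, same order. Going from B3LYP-D3(BJ)/def2-SVP to B3LYP/def2-SVP//B3LYP-D3(BJ)/def2-SVP, in electronic energy in the gas phase, moves the barrier, counted from the minimum at the reactant end of the path, by 0.0 kcal/mol, which counts as about the same. Going from B3LYP-D3(BJ)/def2-SVP to M06-2X/def2-TZVP//B3LYP-D3(BJ)/def2-SVP, in electronic energy in the gas phase, raises the barrier, counted from the minimum at the reactant end of the path, by 7.6 kcal/mol. Going from B3LYP-D3(BJ)/def2-SVP to ωB97M-V/def2-TZVP//B3LYP-D3(BJ)/def2-SVP, in electronic energy in the gas phase, raises the barrier, counted from the minimum at the reactant end of the path, by 8.4 kcal/mol.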